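Which bonds have to be made and broken in `C[N-:2][N+:7]#[C:4]C(F)(F)F.CC(=O)OC[C:8]#[C:5]C>>CC(=O)OC[c:8]1[c:4](C(F)(F)F)[n:7][n:2](C)[c:5]1C`? Two are made, C4-C8 and N2-C5, and no pair of bonded atoms comes apart. As drawn, from left to right, this step is a 1,3-dipolar cycloaddition of a nitrile imine to an alkyne.

The nitrile imine is `C[N-:2][N+:7]#[C:4]C(F)(F)F`, and its reacting chain runs C4, N7, N2. C4 carries the trifluoromethyl group and is joined to N7 by a triple bond. N7 bears the positive formal charge and N2 the negative one. N2 also carries a methyl group, and N7-N2 is drawn as a single bond.

The alkyne is `CC(=O)OC[C:8]#[C:5]C`, with its triple bond between C8 and C5. C5 carries a methyl group. C8 carries a methylene group, and that methylene is bound to the single-bonded oxygen of an acetate ester.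

The two ends of the chain meet the two ends of the alkyne in one particular pairing: C4, the carbon with the trifluoromethyl group, bonds to C8, the carbon with the ester arm, and N2, the nitrogen with the methyl group, bonds to C5, the carbon with the other methyl group.

The product is `CC(=O)OCc1c(C(F)(F)F)nn(C)c1C`. What is new in it is a five-membered ring of three carbons and two nitrogens. The atoms of the two former triple bonds now stand as neighbours in the ring, and the two formal charges are gone as well.

Measured from the separated molecules, the two barriers share one level, B3LYP-D3(BJ)/def2-SVP, which also gave geometries and harmonic frequencies; each gas counts as ideal, 1 atm, 298.15 K; in this class two molecules meet at the saddle point. Three terms lead from the electronic barrier to the free energy of activation: zero-point energy, thermal enthalpy, and minus the temperature times the entropy, each as a change. This step has an electronic barrier of 3.3 kcal/mol; in free energy it stands at 19.3 kcal/mol: a correction of +16.0 kcal/mol. The entropy term alone comes to +15.6 kcal/mol: at the saddle point two molecules move as one unit, and free motion has turned into vibration. +12.6 kcal/mol is the median correction over 155 of the class's steps, and +11.4 kcal/mol to +14.5 kcal/mol holds four in five of them; the step told here lies over that range. Adding 12.6 kcal/mol to the electronic barrier of each of these steps gave the one in free energy to within 1.9 kcal/mol in at least four cases in five: the margin to keep. For this step the sum is 15.9 kcal/mol, the computed barrier 19.3 kcal/mol: a gap of 3.4 kcal/mol, outside the margin.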